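Notes to self on the fragmentation of `[H]/N=[C:3](/[OH:5])[CH:4](C)/[CH:1]=[N:7]/[H]` into `C/[CH:4]=[CH:1]\[NH2:7]` and `N=[C:3]=[O:5]`.

Start with what the drawing shows. C4 is the middle carbon. It bears a methyl group, a hydrogen, the imine carbon C1 and the carbon C3. C1 is doubly bonded to N7, which carries one hydrogen. C3 has the hydroxyl oxygen O5 on it, with H5 attached, and a second imine nitrogen doubly bonded to it. Counting round N7, C1, C4, C3, O5 and H5 gives six atoms, and these make up the ring of the transition state.

The bookkeeping of bonds is short. N7-H5 forms. H5-O5 breaks. C4-C3 breaks, which splits the molecule in two. C3-O5 rises to a double bond, C1-C4 rises to a double bond, and N7-C1 drops to a single bond. One fragment is an enamine with the methyl group still on C4, the other is the small cumulated piece built on C3.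

Now the expectations from the structures alone. The forecaster reasoned that a hydrogen on oxygen moving to a basic imine nitrogen should run ahead of the heavy-atom cleavage. It reasoned that breaking a carbon-carbon single bond should cost more, and that the cleavage would be helped by negative character growing on C4 once the nitrogen had taken up the hydrogen. The forecaster thought that all motions would be coupled through the same cyclic array, so it expected a single passage with no hidden intermediate. For the height, the forecaster argued that expelling a heterocumulene from a neutral precursor should be costly, and that the good acceptor nitrogen and the stable leaving fragment would ease it somewhat. The forecaster pictured the saddle point roughly midway along the changes.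

Conventions, so that I do not mix things up later: barriers are counted from the minimum at the reactant end of the path; unless something else is named they are given in electronic energy, in the gas phase, at B3LYP-D3(BJ)/def2-SVP. Also, by bond order is meant the Wiberg bond order in the IAO basis.

How high is the top? The calculation gives a barrier of 19.8 kcal/mol in electronic energy above the minimum at the reactant end of the path at B3LYP-D3(BJ)/def2-SVP in the gas phase. A single-point check on the same geometry gives a barrier of 24.3 kcal/mol in electronic energy above the minimum at the reactant end of the path at ωB97M-V/def2-TZVP//B3LYP-D3(BJ)/def2-SVP in the gas phase. On the height: the blind forecast of 33.0 kcal/mol for the barrier in electronic energy above the minimum at the reactant end of the path at B3LYP-D3(BJ)/def2-SVP in the gas phase came out 13.2 kcal/mol too high.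

Where on the path does the top sit? According to the calculation, the transition state lies at 36% of the stretch of the path in which the bonds change. On the position: the blind forecast that the transition state would be central does not hold: judged by how far the bond changes have come, the transition state is late.

Walking on from the top, the thing to look at is the carbon-carbon bond against the two bonds to H5. The calculation finds that at 51% of the stretch of the path in which the bonds change the electronic energy at B3LYP-D3(BJ)/def2-SVP in the gas phase is 18.7 kcal/mol above the minimum at the reactant end of the path, with N7-H5 at 1.04 Å (bond order 0.80), H5-O5 at 1.79 Å (0.09), C4-C3 at 1.90 Å (0.47).

For the timing of the hydrogen I note that N7-H5 is half changed at 20% of the stretch of the path in which the bonds change. For the cleavage, C4-C3 is half changed at 51% of that stretch. On the sequence: the blind forecast that N7-H5 would change before C4-C3 along the path holds: along the path N7-H5 changes before C4-C3.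

Does anything like a resting place show up on the way? On the shape of the path: the forecast that the path would run in one stage holds: the path runs in one stage.

What remains is to see where the two fragments stand near the product end, again by H5 and by the gap between C4 and C3. There the calculation finds that at 97% of the stretch of the path in which the bonds change the electronic energy at B3LYP-D3(BJ)/def2-SVP in the gas phase is 5.9 kcal/mol above the minimum at the reactant end of the path, with N7-H5 at 1.01 Å (bond order 0.88), H5-O5 at 2.10 Å (0.02), C4-C3 at 2.39 Å (0.10).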